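In `FC(F)(F)/[C:6](=[CH:8]\CCCC[CH:9]=[CH2:3])[CH:2]=[CH2:4]>>FC(F)(F)[C:6]1=[CH:2][CH2:4][CH2:3][C@H:9]2CCCC[C@@H:8]21`, C8-C9 and C4-C3 have to be made: what are the two molecules, and what else changes at those atoms?

As drawn, from left to right, this step is an intramolecular Diels-Alder reaction.

The reactant is an open chain with three carbon-carbon double bonds. C4, C2, C6 and C8 make up the diene, with C4 double-bonded to C2 and C6 double-bonded to C8. From C8 a tether of four methylene groups runs to C9, and C9 is double-bonded to C3, a terminal methylene carbon; that pair is the dienophile. C8-C9 forms between one end of the diene and the tethered end of the dienophile, and C4-C3 forms between the two methylene ends. No atom loses a bonded partner. C8-C6 drops to a single bond, C2-C4 drops to a single bond and C9-C3 drops to a single bond, and C6-C2 rises to a double bond. The product is a bicyclic compound with two six-membered rings sharing C8 and C9: one ring also holds C6, C2, C4 and C3, the other the four methylene groups of the tether. The trifluoromethyl group stands on C6. C8 and C9 each carry one hydrogen, and both are stereocentres in the product.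

Each reaction energy is taken between the reactant and the product, each at its lowest located minimum; both levels are run on one set of geometries, from B3LYP-D3(BJ)/def2-SVP; all energies are electronic energies in the gas phase. From B3LYP/def2-SVP to B3LYP-D3(BJ)/def2-SVP this step's reaction energy goes from -42.5 kcal/mol to -47.5 kcal/mol: the reaction energy shifts by -5.0 kcal/mol. Within the class, over 360 counted steps, the median shift is -5.7 kcal/mol, with eight of ten between -7.7 kcal/mol and -2.5 kcal/mol; this step, one of those counted, lies inside that span. On a further step of the class, the reaction energy at B3LYP-D3(BJ)/def2-SVP is estimated as the one at B3LYP/def2-SVP less 5.7 kcal/mol, usually to within 3.2 kcal/mol, that span's farthest reach from its median; the margin tells how well the one level can stand in for the other in this class, not how accurate either is. Applied to this step, the rule turns -42.5 kcal/mol into -48.2 kcal/mol (less 5.7 kcal/mol); the value computed at B3LYP-D3(BJ)/def2-SVP is -47.5 kcal/mol; 0.7 kcal/mol apart, inside the margin.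

How often such an estimate holds was counted on some computed cases of the class; for further cases it may hold less often.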